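`COB(OC)[C@@H]1[C@@H](C)[C@H:9]2[C:8](=O)[O:5][C@@H:2]1[CH:7]=[CH:3]2>>O=[C:8]=[O:5].COB(OC)[C@@H]1[C@@H](C)[CH:9]=[CH:3][CH:7]=[CH:2]1`

`CC(C)[C@@H]1[C@@H](C)[C@H:9]2[C:8](=O)[O:5][C@@H:2]1[CH:7]=[CH:3]2>>O=[C:8]=[O:5].CC(C)[C@@H]1[C@@H](C)[CH:9]=[CH:3][CH:7]=[CH:2]1`

Each of the two reactions drawn here, read from left to right, is a retro-Diels-Alder loss of carbon dioxide from the bicyclic adduct of a 2-pyrone and an alkene.

The single change between the two reactants is one group on one ring carbon: the dimethoxyboryl member has a boron bearing two methoxy groups there, and the isopropyl member has an isopropyl group, attached through its central carbon. Every other atom of the two drawings is identical. Each reactant is a bridged bicyclic lactone. Its bridgehead carbons, C2 and C9, are joined by three bridges of two atoms each. One bridge is the carbon-carbon double bond between C3 and C7, with C3 on C9 and C7 on C2. The second is the lactone link, with the carbonyl carbon C8 on C9 and the ring oxygen O5 on C2. The third is a pair of saturated carbons: the one on C9 bears a methyl group, and the one on C2 bears the changed group. That group therefore sits next to a reacting atom, C2, and its carbon is itself unlabelled.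

In both members, C9-C8 breaks and C2-O5 breaks. C3-C7 drops to a single bond. C9-C3 rises to a double bond, C7-C2 rises to a double bond, and O5-C8 rises to a double bond. The products are carbon dioxide, which carries away C8 and O5, and a cyclohexadiene that keeps the methyl group and the changed group on its two saturated carbons.

One set of geometries, from B3LYP-D3(BJ)/def2-SVP, serves both levels; the zero of both barriers is the reactant at its lowest located minimum; which barrier is the lower is said only for gaps over 1.0 kcal/mol; all barriers here are electronic energies in the gas phase.

At B3LYP-D3(BJ)/def2-SVP, the dimethoxyboryl member has a barrier of 30.1 kcal/mol and the isopropyl member one of 31.8 kcal/mol: the dimethoxyboryl member has the lower barrier, by 1.7 kcal/mol.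

At ωB97M-V/def2-TZVP the calculation gives 37.4 kcal/mol for the dimethoxyboryl member and 39.1 kcal/mol for the isopropyl member; between the two lies a gap of 1.7 kcal/mol, the dimethoxyboryl member being the lower.

The barriers move by +7.3 kcal/mol for the dimethoxyboryl member and by +7.3 kcal/mol for the isopropyl member between B3LYP-D3(BJ)/def2-SVP and ωB97M-V/def2-TZVP: taken as the isopropyl member's barrier less the dimethoxyboryl member's, the gap is +1.7 kcal/mol before the change and after, the same to the tenth.

With 115 pairs of 117 reactions of this class counted, by size, the median move is 7.0 kcal/mol for a barrier and 0.2 kcal/mol for a gap, and eight gaps of ten move by 0.4 kcal/mol or less; of the 26 pairs whose gap is called at B3LYP-D3(BJ)/def2-SVP, the order at ωB97M-V/def2-TZVP is the same in 19, the reverse in none and too close to call in 7; this pair is one of those counted.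

Where a further pair of the class comes in, the gap at ωB97M-V/def2-TZVP is usually found within 0.4 kcal/mol of the gap at B3LYP-D3(BJ)/def2-SVP; the barriers themselves move at least twice as far: 7.0 kcal/mol in the median against 0.2 kcal/mol; what is counted is what the change of level does to a pair's gap, not the error of either level.

This pair's own move of the gap, 0.0 kcal/mol, lies within the 0.4 kcal/mol that covers eight cases of ten; the dimethoxyboryl member has the lower barrier at B3LYP-D3(BJ)/def2-SVP and at ωB97M-V/def2-TZVP alike: the order holds.

How often such an estimate holds was counted on some computed cases of the class; for further cases it may hold less often.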